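Bonds to make in `N#CC[N:5]=[N+:4]=[N-:3].C[C:6](C)=[CH:7]C=O>>C[C:6]1(C)[N:5](CC#N)[N:4]=[N:3][C@H:7]1C=O`: N5-C6 and N3-C7. As drawn, from left to right, this step is a 1,3-dipolar cycloaddition of an azide to an alkene. The left-hand molecule is the azide: a chain of three nitrogens, N5, N4 and N3, with N4 formally positive and N3 formally negative. N5 is joined to a methylene carbon that carries a cyano group. The other molecule is an unsaturated aldehyde of five carbons. Its C6-C7 double bond has two methyl groups on C6, while C7 carries one hydrogen and the aldehyde group. On the product side the two molecules are one, a five-membered ring running N5, N4, N3, C7, C6 and back to N5. N5-C6 joins the azide's substituted end to the dimethyl carbon, and N3-C7 joins its terminal nitrogen to the carbon with the aldehyde group. No bond is gone outright. N5-N4 drops to a single bond, and C6-C7 drops to a single bond as well. The ring's one double bond lies between N4 and N3, and the formal charges on those two atoms are gone in the product. The drawing gives C7 a defined configuration. The two levels differ in how the energy is computed, not in the structures: the geometries are those of B3LYP-D3(BJ)/def2-SVP; all energies are electronic energies in the gas phase; reaction energies are differences between the separate, relaxed molecules of the two sides. At B3LYP-D3(BJ)/def2-SVP this step's reaction energy is -24.2 kcal/mol; at ωB97M-V/def2-TZVP it is -29.1 kcal/mol; the shift is -4.9 kcal/mol. For this class (636 counted steps), the shift has its median at -2.8 kcal/mol; -3.9 kcal/mol to -1.6 kcal/mol holds eight of ten; this step, one of those counted, lies under that span. Given a further step of the class, take 2.8 kcal/mol off its reaction energy at B3LYP-D3(BJ)/def2-SVP to estimate the one at ωB97M-V/def2-TZVP; 1.2 kcal/mol is the margin, that span's farthest reach from its median; what the margin covers is the shift's spread among the counted steps, not the error of either level. For this step the rule yields -24.2 kcal/mol less 2.8 kcal/mol, that is -27.0 kcal/mol, against -29.1 kcal/mol at ωB97M-V/def2-TZVP; the two values lie 2.1 kcal/mol apart, outside the margin.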